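In `C[C:6]1(C)[O:3][CH:9]=[C:7]1c1cccc(C(F)(F)F)c1>>C[C:6](C)=[C:7](c1cccc(C(F)(F)F)c1)[CH:9]=[O:3]`, two methyl groups sit on C6, a phenyl ring with a trifluoromethyl group at its meta position sits on C7, and C9 bears one hydrogen. O3 carries no substituent beyond its two ring bonds, and C6 carries no hydrogen. The trifluoromethyl group is the one substituent on the phenyl ring, whose other positions bear hydrogen. The reactant is a neutral four-membered ring of one oxygen and three carbons, a cyclic enol ether with its carbon-carbon double bond inside the ring. O3 joins the quaternary carbon C6 to the alkene carbon C9, and C7 completes the ring between C6 and C9, with the drawn double bond running from C7 to C9. The one bond that breaks is O3-C6, the ring bond between the oxygen and the carbon with the two methyl groups, and the ring opens there. In the same step, C7-C6 rises to a double bond, C9-C7 drops to a single bond and O3-C9 rises to a double bond. The product is an open-chain unsaturated aldehyde: O3 is now a carbonyl oxygen bound to C9 alone, and C6 and C7 are the two ends of a tetrasubstituted alkene, with the aldehyde carbon C9 as a substituent on C7.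

We have computed 58 reactions of this reaction's class ourselves and counted them into a card (a summary in numbers, counted over reactions of one class); as drawn, each of them is a four-electron ring opening of a 2H-oxete; without exception they start from 2H-oxete, 3-methyl-2H-oxete, or a 2,2-dimethyl-2H-oxete with a group at position 3. The setting: electronic energy, ωB97M-V/def2-TZVP//B3LYP-D3(BJ)/def2-SVP, the gas phase; a barrier is measured from the minimum at the reactant end of the path. On the card the middle eight tenths of the barriers run from 25.6 kcal/mol to 30.1 kcal/mol, around a median of 27.9 kcal/mol. With each member left out in turn, the median of the others misses its barrier by 1.4 kcal/mol on the mean and comes within two kcal/mol for 76% of them. The card's estimate for this reaction, made without it, comes to 27.9 kcal/mol. This reaction's own calculation finds a barrier of 28.0 kcal/mol. Against the card's middle eight tenths this barrier lies inside the span. The estimate came out 0.1 kcal/mol too low, a miss smaller than the card's mean error of 1.4 kcal/mol. At the saddle point, in eight of ten of the card's reactions O3-C6 measures between 2.06 Å and 2.12 Å; the card's estimate is 2.09 Å, the calculated length 2.09 Å.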